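The groups on and next to the reacting atoms can be read straight off the drawing: `O=c1o[cH:7][cH:9][cH:3][cH:1]1.O=[N+]([O-])c1ccc([C:2]#[CH:8])cc1>>O=C1O[C@H:7]2[CH:9]=[CH:3][C@@H:1]1[C:2](c1ccc([N+](=O)[O-])cc1)=[CH:8]2`. The step drawn here, read from left to right, is a Diels-Alder reaction of a 2-pyrone with an alkyne.

The pyrone `O=c1[cH:1][cH:3][cH:9][cH:7]o1` is a six-membered ring with one oxygen atom in it and a carbonyl group on the carbon next to that ring oxygen. The other four ring carbons each carry a hydrogen and run in a chain: C7, C9, C3, C1. C7 is bonded to the ring oxygen, and C1 is bonded to the carbonyl carbon. The two ends of the chain therefore sit on opposite sides of the ester group. In the ring as drawn, C9-C7 and C1-C3 are double bonds, and C3-C9 is a single bond.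

The alkyne `[CH:8]#[C:2]c1ccc([N+](=O)[O-])cc1` is terminal. C8 bears a hydrogen, and C2 bears a phenyl ring with a nitro group in the para position. C2-C8 is the triple bond.

Two bonds form between the molecules. C1-C2 joins the ring carbon next to the carbonyl carbon to the alkyne carbon with the phenyl ring. C7-C8 joins the ring carbon next to the ring oxygen to the alkyne carbon with the hydrogen. Within the pyrone, C1-C3 drops to a single bond, C9-C7 drops to a single bond, and C3-C9 rises to a double bond. In the alkyne part, C2-C8 drops to a double bond.

The product has a new six-membered all-carbon ring with two double bonds, C3-C9 and C2-C8. The ester group now forms a two-atom bridge across that ring, between C1 and C7, and each of these two carbons is a stereocentre bearing one hydrogen.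

In this class two molecules meet at the saddle point; level, geometries and harmonic frequencies: B3LYP-D3(BJ)/def2-SVP, gas phase; both barriers count from the separated molecules. The energy that vibrations keep at absolute zero, the zero-point energy, differs between starting point and saddle point: that difference is added. In electronic energy 17.2 kcal/mol, with zero-point energy 17.7 kcal/mol: this reaction's correction comes to +0.5 kcal/mol. 157 reactions of the class are counted: their median correction is +0.7 kcal/mol, and four of five run from +0.5 kcal/mol to +1.0 kcal/mol. Adding 0.7 kcal/mol to the electronic barrier of each of these reactions gave the one with zero-point energy to within 0.3 kcal/mol in at least four cases in five: the margin to keep. 17.2 kcal/mol plus 0.7 kcal/mol makes 17.9 kcal/mol; computed: 17.7 kcal/mol; the gap, 0.2 kcal/mol, lies inside the margin.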